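The step as drawn, with the groups around its reacting atoms in view: `c1cncc([C:5]([CH:6]=[C:10]=[O:8])=[O:2])c1.C1C[C:4](=[O:9])C1>>c1cncc([C:5]2=[CH:6][C:10](=[O:8])[O:9][C:4]3(CCC3)[O:2]2)c1`. As drawn, from left to right, this step is a [4+2] cycloaddition of an alpha-oxoketene with a carbonyl compound to a 1,3-dioxin-4-one. On the left stands `[O:8]=[C:10]=[CH:6][C:5](=[O:2])c1cccnc1`. Its C5 is a ketone carbon, double-bonded to O2, and it carries a pyridine ring, attached through a ring carbon separated from the ring nitrogen by one other ring carbon. C5 also holds C6, which bears one hydrogen and is double-bonded to C10, and C10 carries O8, so C6, C10 and O8 make up the ketene end of the molecule. The partner is `[O:9]=[C:4]1CCC1`, cyclobutanone. Its C4 is the carbonyl carbon, double-bonded to O9, and a methylene group sits on each side of C4. A third methylene group completes the four-membered ring. The stretch O2, C5, C6, C10 takes up C4 and O9 across its two ends. Two bonds form: O2-C4 joins the ketone oxygen to the cyclobutanone carbon, and C10-O9 joins the ketene carbon to the cyclobutanone oxygen. In the same step, O2-C5 drops to a single bond, C6-C10 drops to a single bond, C4-O9 drops to a single bond, and C5-C6 rises to a double bond. What is new in `[O:8]=[C:10]1[CH:6]=[C:5](c2cccnc2)[O:2][C:4]2(CCC2)[O:9]1` is a six-membered ring with two oxygen atoms in it. C4 now bears O2 and O9 and remains part of the four-membered ring, which makes it a spiro centre. C5 bears the pyridine ring and O2, and C10 bears O8 and O9. Counted from the complex of the two partners: electronic energies, gas phase, geometries from B3LYP-D3(BJ)/def2-SVP throughout. The barriers here count from the complex to which the two molecules first bind: at B3LYP-D3(BJ)/def2-SVP it lies 9.1 kcal/mol below them, and from them the barrier would read -2.8 kcal/mol, a negative number. The depth of the complex is no sharp number here: in a double-zeta basis close partners borrow each other's basis functions, and that lowers both the complex and the transition state by a few kcal/mol against the separated molecules. +3.3 kcal/mol: by so much this step's barrier moves from B3LYP-D3(BJ)/def2-SVP, 6.3 kcal/mol, to ωB97M-V/def2-TZVP, 9.6 kcal/mol. Over 248 steps of the class, computed alike, that change has a median of +3.2 kcal/mol; its middle eight tenths run from +2.1 kcal/mol to +3.8 kcal/mol: this step lies inside that span. A next step of this class computed alike: its barrier at B3LYP-D3(BJ)/def2-SVP plus the class's median, give or take 1.1 kcal/mol, is what to expect at ωB97M-V/def2-TZVP: it held in eight of ten or more of these steps. For this step too the sum came within the allowance: 9.5 kcal/mol, 0.1 kcal/mol from its barrier at ωB97M-V/def2-TZVP; without the median added the miss is 3.3 kcal/mol; this step is one of the 248 steps counted.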